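The same two molecules, the diene `CC(=O)O[C:5]([CH:8]=[CH2:4])=[CH2:6]` and the dienophile `O=C[C:1](F)=[CH2:2]`, can join in four ways. In the diene, C4 and C6 are the two open ends, and C5 carries the ester oxygen. In the dienophile, C1 carries fluorine and the formyl group, while C2 is a methylene end. The paths differ first in which end meets which. The meta pairing joins C4 to C2 and C6 to C1, as drawn in `CC(=O)O[C:5]([CH:8]=[CH2:4])=[CH2:6].O=C[C:1](F)=[CH2:2]>>CC(=O)O[C:5]1=[CH:8][CH2:4][CH2:2][C@@:1](F)(C=O)[CH2:6]1`. The para pairing joins C4 to C1 and C6 to C2, as drawn in `CC(=O)O[C:5]([CH:8]=[CH2:4])=[CH2:6].O=C[C:1](F)=[CH2:2]>>CC(=O)O[C:5]1=[CH:8][CH2:4][C@:1](F)(C=O)[CH2:2][CH2:6]1`.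

Either way two bonds form and a ring of six atoms closes. C4-C8, C5-C6 and C2-C1 each drop to a single bond, and C8-C5 rises to a double bond. The two pairings differ in where the substituents end up. The meta product `CC(=O)O[C:5]1=[CH:8][CH2:4][CH2:2][C@@:1](F)(C=O)[CH2:6]1` has C6 alone between C5 and C1. The para product `CC(=O)O[C:5]1=[CH:8][CH2:4][C@:1](F)(C=O)[CH2:2][CH2:6]1` has C6 and C2 on one side between those two atoms, and C8 and C4 on the other.

Each pairing also goes by two names, endo and exo, which refer to the formyl group: in endo it points towards the two inner carbons of the diene, in exo away from them. That makes four paths: exo meta, endo para, endo meta and exo para. Three questions are open. How far apart do the reacting carbons stand at each transition state? Do the two new bonds of a path come along evenly? How high is each barrier, and do the four separate?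

Bond orders are Wiberg bond orders in the IAO basis and charges are IAO charges, at B3LYP-D3(BJ)/def2-SVP. The exo meta path comes to its transition state with lengths of 2.07 Å for C4-C2 and 2.53 Å for C6-C1 at the transition state of the exo meta path. The optimised structure of the endo para path has lengths of 2.74 Å for C4-C1 and 1.98 Å for C6-C2 at the transition state of the endo para path. The endo meta path shows lengths of 2.02 Å for C4-C2 and 2.55 Å for C6-C1 at the transition state of the endo meta path. The exo para path shows lengths of 2.61 Å for C4-C1 and 2.03 Å for C6-C2 at the transition state of the exo para path.

With these four geometries in hand, the level is ωB97M-V/def2-TZVP//B3LYP-D3(BJ)/def2-SVP in the gas phase, the energies are given in electronic energy and a barrier is counted from the separated molecules, unless something else is named. In the calculation, the exo meta path has a barrier of 17.4 kcal/mol in electronic energy above the separated molecules at ωB97M-V/def2-TZVP//B3LYP-D3(BJ)/def2-SVP in the gas phase on the exo meta path. The endo para path comes to a barrier of 16.4 kcal/mol in electronic energy above the separated molecules at ωB97M-V/def2-TZVP//B3LYP-D3(BJ)/def2-SVP in the gas phase on the endo para path. The endo meta path shows a barrier of 16.1 kcal/mol in electronic energy above the separated molecules at ωB97M-V/def2-TZVP//B3LYP-D3(BJ)/def2-SVP in the gas phase on the endo meta path. The exo para path has a barrier of 16.1 kcal/mol in electronic energy above the separated molecules at ωB97M-V/def2-TZVP//B3LYP-D3(BJ)/def2-SVP in the gas phase on the exo para path.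

Now the endo meta and exo para paths stand side by side: the barrier in electronic energy above the separated molecules at ωB97M-V/def2-TZVP//B3LYP-D3(BJ)/def2-SVP in the gas phase of the exo para path and that of the endo meta path lie 0.0 kcal/mol apart, which counts as about the same. The endo meta path and the exo para path lie too close to name a winner. The endo para path goes beside the endo meta path as well: the barrier in electronic energy above the separated molecules at ωB97M-V/def2-TZVP//B3LYP-D3(BJ)/def2-SVP in the gas phase of the endo meta path and that of the endo para path lie 0.3 kcal/mol apart, which counts as about the same. For the two meta paths, going from the exo meta path to the endo meta path lowers the barrier in electronic energy above the separated molecules at ωB97M-V/def2-TZVP//B3LYP-D3(BJ)/def2-SVP in the gas phase by 1.3 kcal/mol, from 17.4 kcal/mol to 16.1 kcal/mol. Over all four paths the calculation finds a range of 1.3 kcal/mol between the lowest and the highest value of the barrier in electronic energy above the separated molecules at ωB97M-V/def2-TZVP//B3LYP-D3(BJ)/def2-SVP in the gas phase in the series.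

Which of the two new bonds has come further in each path? On the meta side, at the transition state of the exo meta path, C4-C2 is further along than C6-C1, and C4-C2 is further along than C6-C1 at the transition state of the endo meta path. On the para side, at the transition state of the endo para path, C6-C2 is further along than C4-C1, and at the transition state of the exo para path, C6-C2 is further along than C4-C1. And where along the path do these saddle points stand? The transition state is early in all four paths. Now the ring products: in rising order of the reaction energy in electronic energy between the separate, relaxed molecules of the two sides at ωB97M-V/def2-TZVP//B3LYP-D3(BJ)/def2-SVP in the gas phase: the exo meta path, -51.6 kcal/mol, and the endo meta path, -51.5 kcal/mol, about the same; the endo para path, -50.1 kcal/mol, and the exo para path, -50.1 kcal/mol, about the same.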